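`[cH:5]1[cH:9][n:10][n:6][cH:4][n:3]1.COC[CH:2]=[CH2:8]`

The bonds to make are C9-C2 and C4-C8, and the reaction as drawn is `[cH:5]1[cH:9][n:10][n:6][cH:4][n:3]1.COC[CH:2]=[CH2:8]>>COC[C@H:2]1[C@@H:9]2[CH:5]=[N:3][C@@H:4]([N:6]=[N:10]2)[CH2:8]1`. The step drawn here, read from left to right, is a Diels-Alder reaction of an azine with an alkene. No bond has to break outright in this drawing.

Start with what goes into the flask. The azine `[cH:5]1[cH:9][n:10][n:6][cH:4][n:3]1` is a six-membered ring, with nitrogens at N3, N6 and N10 and carbons at C4, C5 and C9. The alkene `[CH2:8]=[CH:2]COC` has its double bond between C2 and C8, with the methoxymethyl group on C2 and a methylene end at C8. That group carries no bond on the list of changes; it simply rides along on C2.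

Now read the product `COC[C@@H:2]1[CH2:8][C@H:4]2[N:3]=[CH:5][C@@H:9]1[N:10]=[N:6]2`. C9 and C4 are joined by three bridges of two atoms each: C2-C8, C5-N3 and N10-N6. C2-C8 drops to a single bond. C5-N3 and N10-N6 each rise to a double bond. C9-N10, N6-C4, C5-C9 and C4-N3 drop to single bonds. That makes nine bonds to keep an eye on. Every atom of both reactants is still there in the drawing of the product, so the product is the two molecules joined, with nothing lost.

Anyone planning this reaction wants a few things answered. How far apart do the carbons that must meet stand at a point on the climb? Where on the path does the transition state lie, and how high is it? Does the change run in a single stretch, or does it pause partway? And what is the energy balance of the whole step?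

Unless something else is named, an energy here is an electronic energy at B3LYP-D3(BJ)/def2-SVP in the gas phase, and a barrier is counted from the complex of the two partners. Bond orders are Wiberg bond orders in the IAO basis.

The atoms to watch are the two pairs that have to meet, C9 with C2 and C4 with C8. At 27% of the stretch of the path in which the bonds change the electronic energy at B3LYP-D3(BJ)/def2-SVP in the gas phase is 15.2 kcal/mol above the complex of the two partners, with C9-C2 at 2.44 Å (bond order 0.13), C4-C8 at 2.36 Å (0.16).

The next place to look is the top of the climb. The transition state lies at 53% of the stretch of the path in which the bonds change. Judged by how far the bond changes have come, the transition state is central. The climb to that point comes out as a barrier in electronic energy above the complex of the two partners at B3LYP-D3(BJ)/def2-SVP in the gas phase that comes to 20.8 kcal/mol. Right beside it stands a barrier in electronic energy above the complex of the two partners at ωB97M-V/def2-TZVP//B3LYP-D3(BJ)/def2-SVP in the gas phase that comes to 22.8 kcal/mol. As for the single stretch, along the path the bonds change in one stage.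

Now move past the top and look at the same two pairs of carbons again. At 99% of the stretch of the path in which the bonds change the electronic energy at B3LYP-D3(BJ)/def2-SVP in the gas phase is 5.9 kcal/mol below the complex of the two partners, with C9-C2 at 1.71 Å (bond order 0.86), C4-C8 at 1.62 Å (0.91). At 99% of that stretch the path is not yet at its end: the energy there lies 5.0 kcal/mol above the minimum at the product end of the path. The calculation gives the step a -10.9 kcal/mol reaction energy in electronic energy between the minima at the two ends of the path at B3LYP-D3(BJ)/def2-SVP in the gas phase.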